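A: In this ketene and acetylene, which atoms end up joined, and what sits at each of them?

B: Let us read the drawing atom by atom, starting with the groups at the reacting atoms: `Brc1ccc([C:6]([CH:1]=[C:3]=[O:10])=[O:9])cc1.[CH:8]#[CH:5]>>Brc1ccc(-[c:6]2[cH:1][c:3](=[O:10])[cH:5][cH:8][o:9]2)cc1`. On the left, C6 carries a phenyl ring with a bromine at its para position, and C6 is also the carbon of a carbonyl group with O9. Next to C6 stands C1, which bears one hydrogen and opens the ketene unit of C1, C3 and O10. The partner is acetylene, whose carbons C8 and C5 each bear one hydrogen and nothing else.

The step drawn here, read from left to right, is a [4+2] cycloaddition of an alpha-oxoketene with an alkyne to a 4H-pyran-4-one.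

The ketene molecule brings O9, C6, C1 and C3 into the new ring, and acetylene brings C8 and C5. The right side holds one molecule, with a six-membered ring of O9, C6, C1, C3, C5 and C8. Two bonds are new: O9-C8 and C3-C5. Not one bond between these atoms is gone from the drawing; the others change in order. C6-C1 rises to a double bond, O9-C6 drops to a single bond, C1-C3 drops to a single bond, and C8-C5 goes from triple to double. O9 now has C6 and C8 as its ring neighbours, and O10 stands outside the ring as the carbonyl oxygen on C3.

By reaction energy is meant the difference between the separate, relaxed molecules of the two sides; all energies are electronic energies in the gas phase; the two levels differ in how the energy is computed, not in the structures: the geometries are those of B3LYP-D3(BJ)/def2-SVP. This step's reaction energy is -64.3 kcal/mol at B3LYP-D3(BJ)/def2-SVP and -56.8 kcal/mol at B3LYP-D3(BJ)/def2-TZVP, a shift of +7.5 kcal/mol. Over 277 counted steps of this class, the shift has a median of +7.7 kcal/mol, eight of ten from +7.0 kcal/mol to +8.8 kcal/mol; this step, one of those counted, lies inside that span. As to a further step of the class, the reaction energy at B3LYP-D3(BJ)/def2-TZVP is estimated as the one at B3LYP-D3(BJ)/def2-SVP plus 7.7 kcal/mol, usually to within 1.1 kcal/mol (how far that span reaches from its median); such a margin covers the move from one level to the other and says nothing of the error left at the second. On this step: -64.3 kcal/mol plus 7.7 kcal/mol gives -56.6 kcal/mol, where B3LYP-D3(BJ)/def2-TZVP gives -56.8 kcal/mol; the two values lie 0.2 kcal/mol apart, inside the margin.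

How often such an estimate holds was counted on some computed cases of the class; for further cases it may hold less often.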